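The bonds to be made in `C[C:3](C)=[N+:8]=[N-:2].COC(OC)[C:1]#[C:6]C>>COC(OC)[C:1]1=[C:6](C)[C:3](C)(C)[N:8]=[N:2]1` are C3-C6 and N2-C1. As drawn, from left to right, this step is a 1,3-dipolar cycloaddition of a diazo compound to an alkyne. Both new bonds start from atoms that are already in place at the ends of the two reactants: C3 is the carbon of the diazo unit and carries two methyl groups, N2 is the terminal nitrogen of that unit, C6 is the alkyne carbon with a methyl group, and C1 is the alkyne carbon with the dimethoxymethyl group. None of the links between atoms is cut as drawn. C3-N8 drops to a single bond, and C6-C1 passes from a triple to a double bond. The product `COC(OC)[C:1]1=[C:6](C)[C:3](C)(C)[N:8]=[N:2]1` holds a ring of five atoms, closed through C1, C6, C3, N8 and N2.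

The search for the saddle point and for the minima on both sides ran at B3LYP-D3(BJ)/def2-SVP in the gas phase, and at the saddle point the reacting atoms form a ring of five atoms. Every other level is a single point on those structures. How high is the barrier at each of them, and how far does each value lie from the one at the level of the optimisation?

For the energies that follow, unless something else is named, barriers are counted from the separated molecules and given in electronic energy, in the gas phase, at B3LYP-D3(BJ)/def2-SVP. The step has a barrier of 8.9 kcal/mol above the separated molecules, in electronic energy at B3LYP-D3(BJ)/def2-SVP in the gas phase. The opening single point returns a barrier of 16.6 kcal/mol above the separated molecules, in electronic energy at B3LYP/6-31G(d)//B3LYP-D3(BJ)/def2-SVP in the gas phase. The next one yields a barrier of 11.4 kcal/mol above the separated molecules, in electronic energy at M06-2X/6-311+G(d,p)//B3LYP-D3(BJ)/def2-SVP in the gas phase. Its partner, with a different basis set, yields a barrier of 13.9 kcal/mol above the separated molecules, in electronic energy at M06-2X/def2-TZVP//B3LYP-D3(BJ)/def2-SVP in the gas phase. The remaining single point supplies a barrier of 12.3 kcal/mol above the separated molecules, in electronic energy at ωB97X-D/6-311+G(d,p)//B3LYP-D3(BJ)/def2-SVP in the gas phase.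

What separates the two sides of the drawn reaction, the two reactants and the ring? The optimised minima carry a reaction energy that comes to -59.0 kcal/mol between the separate, relaxed molecules of the two sides, in electronic energy at B3LYP-D3(BJ)/def2-SVP in the gas phase. The same structures then return a reaction energy that comes to -52.5 kcal/mol between the separate, relaxed molecules of the two sides, in electronic energy at B3LYP/6-31G(d)//B3LYP-D3(BJ)/def2-SVP in the gas phase. Next stands a reaction energy that comes to -59.9 kcal/mol between the separate, relaxed molecules of the two sides, in electronic energy at M06-2X/6-311+G(d,p)//B3LYP-D3(BJ)/def2-SVP in the gas phase. With the other basis set, the entry is a reaction energy that comes to -56.4 kcal/mol between the separate, relaxed molecules of the two sides, in electronic energy at M06-2X/def2-TZVP//B3LYP-D3(BJ)/def2-SVP in the gas phase. The remaining entry is a reaction energy that comes to -63.0 kcal/mol between the separate, relaxed molecules of the two sides, in electronic energy at ωB97X-D/6-311+G(d,p)//B3LYP-D3(BJ)/def2-SVP in the gas phase.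

Now the barriers again, each beside the value at the level of the optimisation, in the same sequence. For the opening single point, set against B3LYP-D3(BJ)/def2-SVP, B3LYP/6-31G(d)//B3LYP-D3(BJ)/def2-SVP raises the barrier, counted from the separated molecules, by 7.7 kcal/mol; both barriers are in electronic energy in the gas phase. For the next one, set against B3LYP-D3(BJ)/def2-SVP, M06-2X/6-311+G(d,p)//B3LYP-D3(BJ)/def2-SVP raises the barrier, counted from the separated molecules, by 2.5 kcal/mol; both barriers are in electronic energy in the gas phase. With the other basis set, set against B3LYP-D3(BJ)/def2-SVP, M06-2X/def2-TZVP//B3LYP-D3(BJ)/def2-SVP raises the barrier, counted from the separated molecules, by 5.0 kcal/mol; both barriers are in electronic energy in the gas phase. For the remaining single point, set against B3LYP-D3(BJ)/def2-SVP, ωB97X-D/6-311+G(d,p)//B3LYP-D3(BJ)/def2-SVP raises the barrier, counted from the separated molecules, by 3.4 kcal/mol; both barriers are in electronic energy in the gas phase.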